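Question: how high is the barrier of this step, and how does that number depend on the kind of energy and on the starting point of the count?

In `Br[C:8]([CH:1]=[CH2:9])=[CH2:3].C[C:4](C)=[CH:2]C(=O)C(F)(F)F>>C[C:4]1(C)[CH2:3][C:8](Br)=[CH:1][CH2:9][C@@H:2]1C(=O)C(F)(F)F`, bromine sits on C8, two methyl groups sit on C4 and the trifluoroacetyl group sits on C2, while C3 and C9 are the methylene ends of the diene. As drawn, from left to right, this step is a Diels-Alder reaction. Two bonds form, C9-C2 and C3-C4. C1-C8 rises to a double bond, and C9-C1, C8-C3 and C2-C4 each drop to a single bond. The product holds a six-membered ring.

The forecaster reasoned that the trifluoroacetyl group would lower the empty orbital of the dienophile and aid its interaction with the filled orbital of the diene. It expected the two methyl groups on C4 to raise the barrier noticeably. The forecaster judged that the barrier would stand somewhat above that of an activated alkene lacking those methyl groups. For the reaction energy, the forecaster reasoned that two new single bonds replacing two pi bonds should release much energy. It expected the new quaternary carbon and the lost conjugation of the enone to temper that release. The forecaster assumed that dispersion would add some stabilisation in the product. It concluded that the step would release energy on balance.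

Unless something else is named, barriers are counted from the separated molecules and given in electronic energy, in the gas phase, at ωB97M-V/def2-TZVP//B3LYP-D3(BJ)/def2-SVP. The calculation gives a 19.9 kcal/mol barrier above the separated molecules, in electronic energy at ωB97M-V/def2-TZVP//B3LYP-D3(BJ)/def2-SVP in the gas phase. The blind forecast of 24.0 kcal/mol for the barrier in electronic energy above the separated molecules at ωB97M-V/def2-TZVP//B3LYP-D3(BJ)/def2-SVP in the gas phase turned out 4.1 kcal/mol too high.

The kinds of energy now come in turn. The first correction yields a 21.9 kcal/mol barrier above the separated molecules, in electronic energy with zero-point energy at ωB97M-V/def2-TZVP//B3LYP-D3(BJ)/def2-SVP in the gas phase. Next stands a 21.0 kcal/mol barrier above the separated molecules, in enthalpy at ωB97M-V/def2-TZVP//B3LYP-D3(BJ)/def2-SVP in the gas phase. Then comes a 36.2 kcal/mol barrier above the separated molecules, in free energy (harmonic, 1 atm) at ωB97M-V/def2-TZVP//B3LYP-D3(BJ)/def2-SVP in the gas phase.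

The treatment of low modes after Grimme gives each vibration an entropy between that of a harmonic oscillator and that of a free rotor, closer to the rotor the softer the vibration, and it leaves zero-point energy and enthalpy harmonic. That treatment yields a 36.8 kcal/mol barrier above the separated molecules, in free energy (low modes after Grimme, 1 atm) at ωB97M-V/def2-TZVP//B3LYP-D3(BJ)/def2-SVP in the gas phase. The standard state is the remaining choice, and it gives a 34.3 kcal/mol barrier above the separated molecules, in free energy (harmonic, 1 M) at ωB97M-V/def2-TZVP//B3LYP-D3(BJ)/def2-SVP in the gas phase and a 34.9 kcal/mol barrier above the separated molecules, in free energy (low modes after Grimme, 1 M) at ωB97M-V/def2-TZVP//B3LYP-D3(BJ)/def2-SVP in the gas phase.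

All of these count from the separated molecules. The other zero is the complex at the reactant end of the path. That minimum carries a 24.4 kcal/mol barrier above the complex of the two partners, in electronic energy at ωB97M-V/def2-TZVP//B3LYP-D3(BJ)/def2-SVP in the gas phase. The same zero also carries a 27.8 kcal/mol barrier above the complex of the two partners, in free energy (harmonic, 1 M) at ωB97M-V/def2-TZVP//B3LYP-D3(BJ)/def2-SVP in the gas phase. Counted from the complex of the two partners the barrier in electronic energy at B3LYP-D3(BJ)/def2-SVP in the gas phase is 7.2 kcal/mol higher than counted from the separated molecules. One caution: in a basis of this size each partner borrows the other's basis functions once the two are close, which lowers the complex and the transition state by a few kcal/mol against the separated molecules (basis-set superposition).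

What remains is where the step leads. The step has a reaction energy that comes to -43.2 kcal/mol between the separate, relaxed molecules of the two sides, in electronic energy at ωB97M-V/def2-TZVP//B3LYP-D3(BJ)/def2-SVP in the gas phase. The blind forecast of -31.0 kcal/mol for the reaction energy in electronic energy between the separate, relaxed molecules of the two sides at ωB97M-V/def2-TZVP//B3LYP-D3(BJ)/def2-SVP in the gas phase turned out 12.2 kcal/mol too high. The path has a reaction energy that comes to -33.0 kcal/mol between the minima at the two ends of the path, in electronic energy at ωB97M-V/def2-TZVP//B3LYP-D3(BJ)/def2-SVP in the gas phase. It also has a reaction energy that comes to -28.4 kcal/mol between the minima at the two ends of the path, in electronic energy at B3LYP-D3(BJ)/def2-SVP in the gas phase.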